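What could the forecaster see? Only the drawn structures, the list of bonds that change, and the question put to it. The open chain is `N[C:6](/[N:5]=[CH:4]/O)=[C:1](N)N` and the ring is `N[C:6]1=[N:5][CH:4](O)[C:1]1(N)N`. No energy, no length and no bond order of the calculation was in view.

What do the structures themselves say? C1 carries two amino groups and is drawn with a double bond to C6. C6 bears a further amino group and is joined to N5. N5 is drawn with a double bond to C4, which holds the hydroxy group and one hydrogen. In the product C1-C4 forms, so a ring of four atoms closes. C6-C1 drops to a single bond, C6-N5 rises to a double bond, and C4-N5 drops to a single bond.

How high would the barrier be? The forecaster reasoned that folding a conjugated chain into a four-membered ring should be hard. It reasoned that the delocalization across C6 and N5 would have to be given up. The forecaster thought that polarization between the amino-bearing end and C4 might ease the closure somewhat. It thought that the amino groups would also stabilize the open form, and that this would make the delocalization costlier to break. On balance a large barrier was expected.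

Where would the transition state lie? The forecaster assumed that the product would stand above the reactant in energy. It therefore expected a saddle point that should look like the ring, with the termini already rotated. The forming bond was expected to be advanced yet still long.

What does the calculation give for the geometry? The reacting atoms form a ring of four atoms at the saddle point, and the vibrational analysis there yields a single imaginary frequency of 319i cm-1. The saddle point shows C1-C4 measuring 2.19 Å at the transition state. At the end of the closure the calculation finds C1-C4 measuring 1.59 Å at the product end of the path. As for the course of the path, the path has a single stage.

How far have the bonds changed at that point? A convention comes in here: the charges are IAO charges and the bond orders are of Wiberg's kind, in the IAO basis, at B3LYP-D3(BJ)/def2-SVP. The calculation gives a bond order of 0.41 for C1-C4 at the transition state, and C1-C4 stands at 43% of its change in bond order. Around the ring it gives a bond order of 1.16 for C6-C1, a bond order of 1.43 for C6-N5 and a bond order of 1.28 for C4-N5.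

What happens to the charges on the two carbons that join? For C1 the calculation gives 0.19 e on C1 at the reactant end of the path and 0.08 e on C1 at the transition state. For C4 it gives 0.18 e on C4 at the reactant end of the path and 0.15 e on C4 at the transition state.

How high is the climb? For the energies, what follows is electronic energy at ωB97M-V/def2-TZVP on geometries from B3LYP-D3(BJ)/def2-SVP in the gas phase wherever nothing else is named, with each barrier counted from the minimum at the reactant end of the path. By the calculation, the same saddle point gives a barrier in electronic energy above the minimum at the reactant end of the path in the gas phase of 30.1 kcal/mol at B3LYP-D3(BJ)/def2-SVP, 30.6 kcal/mol at M06-2X/def2-TZVP and 28.9 kcal/mol at ωB97M-V/def2-TZVP. For the two ends of the path the calculation gives a reaction energy of -0.5 kcal/mol in electronic energy between the minima at the two ends of the path at ωB97M-V/def2-TZVP//B3LYP-D3(BJ)/def2-SVP in the gas phase.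

What became of the guesses? On the height of the climb: the blind forecast of 40.0 kcal/mol for the barrier in electronic energy above the minimum at the reactant end of the path at ωB97M-V/def2-TZVP//B3LYP-D3(BJ)/def2-SVP in the gas phase came out 11.1 kcal/mol too high. On the place of the saddle point along the path: the blind forecast that the transition state would be late does not hold: this is a central transition state. On the new bond: the blind forecast of 2.10 Å for C1-C4 at the transition state came out 0.09 Å too short, which counts as a hit.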